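In `CCC/[CH:7]=[N+:6]1\CCC(=O)[N-:9]1.C[N:2]=[CH2:1]>>CCC[C@H:7]1[N:6]2CCC(=O)[N:9]2[CH2:1][N:2]1C`, C7 carries a propyl chain and one hydrogen, and a double bond joins it to N6, which has a formal positive charge. N6 is bonded directly to N9, which has a formal negative charge and stands next to a carbonyl carbon. N6 and N9 are ring atoms. That ring is five-membered, and two methylene groups and the carbonyl carbon complete it. In the other molecule, N2 carries a methyl group and C1 is a methylene end.

The step drawn here, read from left to right, is a 1,3-dipolar cycloaddition of an azomethine imine to an imine. Partner A is `CCC/[CH:7]=[N+:6]1\CCC(=O)[N-:9]1`, which bears N6, C7 and N9, and partner B is `[CH2:1]=[N:2]C`, which bears C1 and N2.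

Which bonds have to change? C7-N2 forms and N9-C1 forms. C7-N6 drops to a single bond, and N2-C1 drops to a single bond. The product holds a second five-membered ring beside the old one.

How long are the two new bonds at the transition state? The optimised structure has 2.00 Å for C7-N2 and 2.09 Å for N9-C1 at the transition state.

Which of the two has come further? By bond order is meant the Wiberg bond order in the IAO basis, by charge the IAO charge, at B3LYP-D3(BJ)/def2-SVP. On that scale, the bond order of C7-N2 at the transition state, 0.44, and that of N9-C1, 0.39, are about the same. C7-N2 has covered 45% of the way to its product bond order at the transition state, and N9-C1 has covered 40% of the way to its product bond order. One figure for the balance between them is a synchronicity of 0.94 at the transition state.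

And the two drawn double bonds? The same structure has C7-N6 with a bond order of 1.34 at the transition state and N2-C1 with a bond order of 1.50.

Where does this point lie between the two ends of the path? The saddle point is central, and the path runs in one stage.

Which partner gives electrons to the other? Partner A has given up 0.03 e of charge at the transition state, and partner B has taken up 0.03 e of charge at the transition state. Which pairing of frontier orbitals lies closer? The gap from the HOMO of partner A to the LUMO of partner B at B3LYP-D3(BJ)/def2-SVP, 5.5 eV, and the gap from the HOMO of partner B to the LUMO of partner A at B3LYP-D3(BJ)/def2-SVP, 5.5 eV, are about the same.

Energies come next. What follows is electronic energy with zero-point energy at ωB97M-V/def2-TZVP on geometries from B3LYP-D3(BJ)/def2-SVP in the gas phase, with each barrier counted from the complex of the two partners, wherever nothing else is named.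

What does it cost to bend each partner into shape? The electronic distortion energy of partner A at B3LYP-D3(BJ)/def2-SVP in the gas phase, 17.5 kcal/mol, is larger than that of partner B, 8.1 kcal/mol. Against that cost stands an electronic interaction energy of -21.4 kcal/mol between the two distorted partners at the transition state at B3LYP-D3(BJ)/def2-SVP in the gas phase.

How high is the climb from the complex? The calculation arrives at a barrier that comes to 15.6 kcal/mol in electronic energy with zero-point energy above the complex of the two partners at ωB97M-V/def2-TZVP//B3LYP-D3(BJ)/def2-SVP in the gas phase.

Where does the step end, once the new ring is closed? The path finishes with a reaction energy of -23.5 kcal/mol in electronic energy with zero-point energy between the minima at the two ends of the path at ωB97M-V/def2-TZVP//B3LYP-D3(BJ)/def2-SVP in the gas phase. The transition state computed for this step is the exo one.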